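Bonds to break and rebuild, by atom label, in `CO[C:4]1=[N:3][C@@H:5]([Si](C)(C)C)[CH2:8]1>>CO[C:4](/[N:3]=[CH:5]\[Si](C)(C)C)=[CH2:8]`. C8-C5 breaks, C8-C4 rises to a double bond, N3-C5 rises to a double bond, and C4-N3 drops to a single bond. No bond forms between atoms that were apart. On the left stands a four-membered ring with a methoxy group on C4 and a trimethylsilyl group on C5. On the right the chain runs open from C8 through C4 and N3 to C5, and C8 is a methylene end.

The step drawn here, read from left to right, is a four-electron ring opening of a 1-azetine.

Note to self: the saddle point and the minima on both sides were optimised at B3LYP-D3(BJ)/def2-SVP, in the gas phase, and every other level here is a single point on those geometries. How high is the saddle point above the ring? How far does that number differ from level to level? And what separates the two ends of the step?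

Convention for these notes: unless something else is named, an energy here is an electronic energy at B3LYP-D3(BJ)/def2-SVP in the gas phase, and a barrier is counted from the reactant at its lowest located minimum.

Shifts go down ahead of the barriers, each one taken from the geometry's own level. Staying in the same family of levels, set against B3LYP-D3(BJ)/def2-SVP, B3LYP/def2-SVP//B3LYP-D3(BJ)/def2-SVP raises the barrier, counted from the reactant at its lowest located minimum, by 1.9 kcal/mol, both in electronic energy in the gas phase. Same family, other basis set: set against B3LYP-D3(BJ)/def2-SVP, B3LYP-D3(BJ)/6-31G(d)//B3LYP-D3(BJ)/def2-SVP moves the barrier, counted from the reactant at its lowest located minimum, by 0.1 kcal/mol, which counts as about the same, both in electronic energy in the gas phase. Now the next functional name on my page, same basis set as the geometry's level: set against B3LYP-D3(BJ)/def2-SVP, PBE0-D3(BJ)/def2-SVP//B3LYP-D3(BJ)/def2-SVP raises the barrier, counted from the reactant at its lowest located minimum, by 3.9 kcal/mol, both in electronic energy in the gas phase. That name again, with its other basis set: set against B3LYP-D3(BJ)/def2-SVP, PBE0-D3(BJ)/def2-TZVP//B3LYP-D3(BJ)/def2-SVP raises the barrier, counted from the reactant at its lowest located minimum, by 3.0 kcal/mol, both in electronic energy in the gas phase. The final name on the page: set against B3LYP-D3(BJ)/def2-SVP, ωB97M-V/def2-TZVP//B3LYP-D3(BJ)/def2-SVP raises the barrier, counted from the reactant at its lowest located minimum, by 3.8 kcal/mol, both in electronic energy in the gas phase.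

Barriers themselves now, in the same order of levels. On the geometries optimised at B3LYP-D3(BJ)/def2-SVP, the saddle point's and those of the minima on both sides, the barrier in electronic energy above the reactant at its lowest located minimum in the gas phase comes to 33.4 kcal/mol at B3LYP-D3(BJ)/def2-SVP, 35.4 kcal/mol at B3LYP/def2-SVP, 33.5 kcal/mol at B3LYP-D3(BJ)/6-31G(d), 37.4 kcal/mol at PBE0-D3(BJ)/def2-SVP, 36.4 kcal/mol at PBE0-D3(BJ)/def2-TZVP and 37.2 kcal/mol at ωB97M-V/def2-TZVP.

Now the two ends of the step, the ring and the open chain, again level by level. The calculation arrives at a 1.7 kcal/mol reaction energy in electronic energy between the separate, relaxed molecules of the two sides at B3LYP-D3(BJ)/def2-SVP in the gas phase. Keeping the order from above, next comes a 3.0 kcal/mol reaction energy in electronic energy between the separate, relaxed molecules of the two sides at B3LYP/def2-SVP//B3LYP-D3(BJ)/def2-SVP in the gas phase. After it stands a 2.9 kcal/mol reaction energy in electronic energy between the separate, relaxed molecules of the two sides at B3LYP-D3(BJ)/6-31G(d)//B3LYP-D3(BJ)/def2-SVP in the gas phase. The notes then carry an 8.0 kcal/mol reaction energy in electronic energy between the separate, relaxed molecules of the two sides at PBE0-D3(BJ)/def2-SVP//B3LYP-D3(BJ)/def2-SVP in the gas phase. Then comes an 8.6 kcal/mol reaction energy in electronic energy between the separate, relaxed molecules of the two sides at PBE0-D3(BJ)/def2-TZVP//B3LYP-D3(BJ)/def2-SVP in the gas phase. The last entry is an 8.0 kcal/mol reaction energy in electronic energy between the separate, relaxed molecules of the two sides at ωB97M-V/def2-TZVP//B3LYP-D3(BJ)/def2-SVP in the gas phase.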